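Question: for the ring closure of `C[C:3](=[CH:2]/N)/[CH:9]=[CH:1]/N` to `CC1=CC(N)C1N`, how high is the barrier, and how much does that number move when the level of theory is changed?

Answer. One bond has to be made and none is broken outright: C2-C1 forms between the two amino-bearing ends of the carbon chain. With labels the step reads `C[C:3](=[CH:2]/N)/[CH:9]=[CH:1]/N>>C[C:3]1=[CH:9][CH:1](N)[CH:2]1N`. In the reactant C2 is doubly bonded to C3, the carbon that carries the methyl group, C3 is singly bonded to C9, and C9 is doubly bonded to C1. Joining C2 to C1 therefore closes a ring made of C1, C2, C3 and C9. The remaining bonds of that chain shift along with the closure. C3-C2 drops to a single bond. C3-C9 rises to a double bond. C9-C1 drops to a single bond. At the saddle point the reacting atoms form a ring of four atoms. Both amino groups and the methyl group stay where they are, on C1, C2 and C3.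

What does the climb to this saddle point cost, and where does the product end lie? For every energy that comes next, the level is B3LYP-D3(BJ)/def2-SVP in the gas phase and the energies are given in electronic energy, unless something else is named; a barrier is counted from the minimum at the reactant end of the path. For the geometry's own level the calculation gives a barrier of 46.7 kcal/mol in electronic energy above the minimum at the reactant end of the path at B3LYP-D3(BJ)/def2-SVP in the gas phase. Between reactant and product it gives an 18.2 kcal/mol reaction energy in electronic energy between the minima at the two ends of the path at B3LYP-D3(BJ)/def2-SVP in the gas phase.

What do the other two levels give when the structures are kept? Taking them one after another, the calculation yields a barrier of 47.1 kcal/mol in electronic energy above the minimum at the reactant end of the path at M06-2X/def2-TZVP//B3LYP-D3(BJ)/def2-SVP in the gas phase. Set against the starting value, going from B3LYP-D3(BJ)/def2-SVP to M06-2X/def2-TZVP//B3LYP-D3(BJ)/def2-SVP, in electronic energy in the gas phase, moves the barrier, counted from the minimum at the reactant end of the path, by 0.4 kcal/mol, which counts as about the same. The same single points give a 15.1 kcal/mol reaction energy in electronic energy between the minima at the two ends of the path at M06-2X/def2-TZVP//B3LYP-D3(BJ)/def2-SVP in the gas phase.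

Next, the calculation gives a barrier of 45.6 kcal/mol in electronic energy above the minimum at the reactant end of the path at ωB97M-V/def2-TZVP//B3LYP-D3(BJ)/def2-SVP in the gas phase. As for the shift, going from B3LYP-D3(BJ)/def2-SVP to ωB97M-V/def2-TZVP//B3LYP-D3(BJ)/def2-SVP, in electronic energy in the gas phase, lowers the barrier, counted from the minimum at the reactant end of the path, by 1.1 kcal/mol. For the two ends of the path the calculation gives a 12.7 kcal/mol reaction energy in electronic energy between the minima at the two ends of the path at ωB97M-V/def2-TZVP//B3LYP-D3(BJ)/def2-SVP in the gas phase.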